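`C[C-:4]([CH:9]=[CH2:2])[N+:6](c1cccc(Cl)c1)=[CH2:1]`

What does swapping the group on N6 do to this ring closure?

The single change is the group on N6: a 3-chlorophenyl group in one member, a (trimethylsilyl)methyl group in the other. Here is the 3-chlorophenyl member, `C[C-:4]([CH:9]=[CH2:2])[N+:6](c1cccc(Cl)c1)=[CH2:1]>>C[C:4]1=[CH:9][CH2:2][CH2:1][N:6]1c1cccc(Cl)c1`, and here is the (trimethylsilyl)methyl member, `C[Si](C)(C)C[N+:6]([C-:4](C)[CH:9]=[CH2:2])=[CH2:1]>>C[Si](C)(C)C[N:6]1[C:4](C)=[CH:9][CH2:2][CH2:1]1`. Read either one from left to right. The chain carries a methylene end, C1, doubly bonded to N6, and a vinyl group, C9 and C2, on C4. The product holds a ring of five atoms. C1-C2 is the one bond that forms as drawn. Around it, C4-C9 rises to a double bond, C9-C2 drops to a single bond, and N6-C1 drops to a single bond.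

Now place the change. The group stands on N6, and N6 is bonded to C1, one end of the new bond. The group therefore sits next to an atom that gains a bond.

Three questions are open. How high is the barrier in each member? How far apart are C1 and C2 at each transition state? Where does each step end?

Take the barrier. Unless the sentence names something else, read every energy as electronic energy at ωB97M-V/def2-TZVP on geometries from B3LYP-D3(BJ)/def2-SVP in the gas phase and every barrier as measured from the reactant at its lowest located minimum. In the calculation, from the (trimethylsilyl)methyl member to the 3-chlorophenyl member the barrier in electronic energy above the reactant at its lowest located minimum at ωB97M-V/def2-TZVP//B3LYP-D3(BJ)/def2-SVP in the gas phase goes down by 1.9 kcal/mol, from 11.3 kcal/mol to 9.4 kcal/mol. Beside that stands a second pair of barriers: the barrier in electronic energy above the reactant at its lowest located minimum at B3LYP-D3(BJ)/def2-SVP in the gas phase for the 3-chlorophenyl member, 10.8 kcal/mol, is lower than that for the (trimethylsilyl)methyl member, 12.9 kcal/mol.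

Next, look at each transition state. By bond order is meant the Wiberg bond order in the IAO basis, by charge the IAO charge, at B3LYP-D3(BJ)/def2-SVP. For the position on the path, the transition state is early in both members. Look then at C1-C2, the bond next to the change: C1-C2 at the transition state of the 3-chlorophenyl member, 2.52 Å, is longer than that bond at the transition state of the (trimethylsilyl)methyl member, 2.45 Å. The atoms at the ends of that bond carry charge as well, and the two members are about the same in the charge on C1 and the charge on C2, all at the transition state.

The step ends in the ring, and the reaction energy in electronic energy between the reactant and the product, each at its lowest located minimum at ωB97M-V/def2-TZVP//B3LYP-D3(BJ)/def2-SVP in the gas phase for the 3-chlorophenyl member, -48.3 kcal/mol, is lower than that for the (trimethylsilyl)methyl member, -43.5 kcal/mol.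

Does the C1-C2 distance at the transition state go along with the barrier here?

In this pair the lower barrier in electronic energy above the reactant at its lowest located minimum at ωB97M-V/def2-TZVP//B3LYP-D3(BJ)/def2-SVP in the gas phase goes with the longer C1-C2 distance at the transition state.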